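`[Pd+:2]([c:3]1ccc(Oc2cc(=O)[nH]c3c([N+](=O)[O-])cccc23)cc1C)(<-[P:4](C)(C)c1ccccc1)<-[OH:6][B-:1]1([c:5]2ccc(F)cc2)OCCO1`

Start with the aryl groups. The fluorophenyl ring sits on B1 through C5, with the fluorine at the para position, and the other aryl ring sits on Pd2 through C3. That palladium-bound ring has a methyl group next to C3, and opposite C3 an ether oxygen links it to a nitro-substituted quinolinone.

`[Pd+:2]([c:3]1ccc(Oc2cc(=O)[nH]c3c([N+](=O)[O-])cccc23)cc1C)(<-[P:4](C)(C)c1ccccc1)<-[OH:6][B-:1]1([c:5]2ccc(F)cc2)OCCO1>>[Pd:2]([c:3]1ccc(Oc2cc(=O)[nH]c3c([N+](=O)[O-])cccc23)cc1C)(<-[P:4](C)(C)c1ccccc1)([c:5]1ccc(F)cc1)<-[OH:6][B:1]1OCCO1`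

The step is a transmetalation, in which an aryl group moves from boron to palladium. Only this step of the coupling was computed, starting from the bound boronate. The fluorophenyl group is the traveller. Pd2-C5 forms and C5-B1 breaks. Pd2 carries dimethylphenylphosphine through P4.

The hydroxy oxygen O6 bridges Pd2 and B1 in the drawing, and B1 also sits in a five-membered ring with two oxygens from an ethanediol unit. The start carries a positive charge on Pd2 and a negative charge on B1, and the end drawing carries neither.

So what does the drawing leave open? How are the ligands arranged around palladium at the saddle point? How far has the aryl transfer gone by then? What happens to the bridge and to the geometry at boron? And what does the step cost?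

Take the palladium first. At the saddle point the four atoms on Pd2 pair off, C5 across from P4 and O6 across from C3. Pd2-C5 moves from 2.34 Å through 2.15 Å at the saddle point to 2.04 Å. C5-B1 is 1.64 Å before the step and 2.00 Å at the saddle point. The angle Pd2-C5-B1 goes from 85° before the step to 75° at the saddle point. Pd2-C3 moves from 1.99 Å through 1.99 Å at the saddle point to 1.98 Å.

Now the bridge and boron. Pd2-O6 goes from 2.14 Å before the step to 2.17 Å at the saddle point. Before the step B1-O6 is 1.55 Å, at the saddle point 1.46 Å, after the step 1.39 Å. Before the step the total of the angles between the oxygens at B1 is 325°, at the saddle point 341°, after the step 360°.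

On to the energies. Read each energy as a gas-phase electronic energy and each barrier as the height above the first minimum; a free energy is named as such. OrbMol v2 mimics ωB97M-V/def2-TZVPD; it is a neural network potential and no DFT calculation; only one starting conformer was followed. The path passes over a saddle point 11.2 kcal/mol above the start in electronic energy. Adding thermal terms gives a free energy barrier of 10.6 kcal/mol at 298 K, low modes after Grimme. The end lies 1.8 kcal/mol below the start in electronic energy. That leaves 13.0 kcal/mol in electronic energy for the reverse step. Counted in free energy, end minus start is -2.8 kcal/mol.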